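The forecaster could see the structures, the bonds that change, the level and the medium. It could see no number of the calculation: no energy, no length, no bond order.

The step as drawn is `C[Si](C)(C)[N:5]=[N+:7]=[N-:8].c1coc([C:9]#[CH:4])c1>>C[Si](C)(C)[n:5]1[n:7][n:8][c:9](-c2ccco2)[cH:4]1`. As drawn, from left to right, this step is a 1,3-dipolar cycloaddition of an azide to an alkyne. Partner A is `C[Si](C)(C)[N:5]=[N+:7]=[N-:8]`, which bears N5, N7 and N8, and partner B is `[CH:4]#[C:9]c1ccco1`, which bears C4 and C9.

In partner A, N5 carries the trimethylsilyl group, N7 bears a formal positive charge and the terminal N8 a formal negative one. In partner B, a triple bond joins C4 and C9. C4 carries a hydrogen and C9 carries the furan ring, attached through the ring carbon next to the oxygen. In the drawn product, the atoms N5, N7, N8, C9 and C4 make up one five-membered ring, with the silyl group still on N5 and the furan ring still on C9. Two new bonds form, N5-C4 and N8-C9. Three questions stand open from the drawing alone: how high the barrier stands, how long the two forming bonds are at the saddle point, and where along the path that point lies.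

The forecaster argued that two closed-shell pi systems would have to distort toward a bent, ring-like shape before the new bonds paid back. It thought that conjugation with the furyl ring should lower the distortion penalty of partner B somewhat. The forecaster inferred a single figure for the barrier in electronic energy from that balance. The forecaster reasoned that the furyl ring on C9 would make partner B the nucleophilic partner, with its highest occupied orbital polarised toward C4. It mistook N5 for the electrophilic end of partner A and N8 for the nucleophilic end, whereas in an azide the substituted nitrogen is the nucleophilic end and the terminal nitrogen the electrophilic one. From that mistaken premise, the forecaster concluded that the best orbital match would pair N5 with C4. N5-C4 should therefore be the shorter of the two forming bonds at the saddle point, and N8-C9 should be the longer. The forecaster expected both bonds to be still long at that point. It expected the transition state to sit at the centre of the path.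

Energies come next. What follows is electronic energy at ωB97M-V/def2-TZVP on geometries from B3LYP-D3(BJ)/def2-SVP in the gas phase, with each barrier counted from the separated molecules, wherever nothing else is named. The calculation gives a barrier of 20.3 kcal/mol at ωB97M-V/def2-TZVP//B3LYP-D3(BJ)/def2-SVP in the gas phase, in electronic energy, above the separated molecules. The blind forecast of 25.5 kcal/mol for the barrier in electronic energy above the separated molecules at ωB97M-V/def2-TZVP//B3LYP-D3(BJ)/def2-SVP in the gas phase was 5.2 kcal/mol too high. The overall balance of the step is a -69.6 kcal/mol reaction energy at ωB97M-V/def2-TZVP//B3LYP-D3(BJ)/def2-SVP in the gas phase, in electronic energy, between the separate, relaxed molecules of the two sides.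

The frontier orbitals of the two molecules can be set side by side. The calculation places the HOMO of partner A at -7.1 eV at B3LYP-D3(BJ)/def2-SVP and the LUMO of partner A at 0.0 eV at B3LYP-D3(BJ)/def2-SVP. For the other molecule there stand the HOMO of partner B at -6.2 eV at B3LYP-D3(BJ)/def2-SVP and the LUMO of partner B at -0.9 eV at B3LYP-D3(BJ)/def2-SVP. Paired across the two molecules, the gap from the HOMO of partner A to the LUMO of partner B at B3LYP-D3(BJ)/def2-SVP, 6.2 eV, and the gap from the HOMO of partner B to the LUMO of partner A at B3LYP-D3(BJ)/def2-SVP, 6.1 eV, are about the same.

Now the geometry of the saddle point, where the reacting atoms form a ring of five atoms. The optimised structure has N5-C4 measuring 2.12 Å at the transition state. The forecast of 2.15 Å for N5-C4 was 0.03 Å too long, which counts as a hit. The other forming bond shows N8-C9 measuring 2.24 Å. The forecast of 2.32 Å for N8-C9 was 0.08 Å too long, which counts as a hit. The path ends with N5-C4 measuring 1.36 Å at the product end of the path and N8-C9 measuring 1.37 Å.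

By bond order is meant the Wiberg bond order in the IAO basis, by charge the IAO charge, at B3LYP-D3(BJ)/def2-SVP. How far have the bonds come at the saddle point? The two forming bonds stand at a bond order of 0.32 for N5-C4 at the transition state and a bond order of 0.28 for N8-C9. The bonds already present in the two partners show a bond order of 1.49 for N5-N7, a bond order of 2.12 for N7-N8 and a bond order of 2.43 for C4-C9. Between the molecules, partner A has given up 0.05 e of charge at the transition state, and partner B has taken up 0.05 e of charge at the transition state. The path has a single stage, and the calculation assigns a synchronicity of 0.93 at the transition state. N5-C4 has made 25% of its change in bond order at the transition state, and N8-C9 has made 22% of its change in bond order. On average the two forming bonds stand at 23% of their change in bond order. The blind forecast that the transition state would be central does not hold: the saddle point is early.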